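In `CC(=O)/[CH:8]=[N+:3](\C)[CH2-:7].C[CH:9]=[CH2:2]>>CC(=O)[C@H:8]1[N:3](C)[CH2:7][CH2:2][C@H:9]1C`, an acetyl group sits on C8 and a methyl group on N3. N3 carries the formal positive charge and C7, a methylene end, the formal negative charge. In the alkene a methyl group sits on C9, while C2 is a terminal methylene carbon.

As drawn, from left to right, this step is a 1,3-dipolar cycloaddition of an azomethine ylide to an alkene.

Two bonds form, C8-C9 and C7-C2, and C9-C2 and C8-N3 each drop to a single bond. C7 is joined to C2 and C8 to C9, so a five-membered ring closes through N3, and the acetyl group and the methyl group of the alkene end up on neighbouring ring carbons.

How high is the saddle point between these structures, and what separates the two sides of the step? The saddle point, which is endo and has the acetyl carbonyl group s-cis to the reacting C8-N3 double bond, and the minima on both sides were optimised at B3LYP-D3(BJ)/def2-SVP in gas phase; every other level in this text is a single point on those structures. What follows is electronic energy at B3LYP-D3(BJ)/def2-SVP in the gas phase, with each barrier counted from the separated molecules, wherever nothing else is named. For the saddle point, the calculation gives a 1.2 kcal/mol barrier in electronic energy above the separated molecules at B3LYP-D3(BJ)/def2-SVP in the gas phase. The optimised structures of the two sides have a -53.4 kcal/mol reaction energy in electronic energy between the separate, relaxed molecules of the two sides at B3LYP-D3(BJ)/def2-SVP in the gas phase.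

Does the count change when it starts from the two partners in contact? Seen from that starting point, the saddle point stands at a 7.9 kcal/mol barrier in electronic energy above the complex of the two partners at B3LYP-D3(BJ)/def2-SVP in the gas phase. Counted from the complex of the two partners the barrier in electronic energy at B3LYP-D3(BJ)/def2-SVP in the gas phase is 6.7 kcal/mol higher than counted from the separated molecules. One caution: in a basis of this size each partner borrows the other's basis functions once the two are close, which lowers the complex and the transition state by a few kcal/mol against the separated molecules (basis-set superposition).

Now the single points. Which barrier and which reaction energy belong to M06-2X/def2-TZVP? This single point has a 5.5 kcal/mol barrier in electronic energy above the separated molecules at M06-2X/def2-TZVP//B3LYP-D3(BJ)/def2-SVP in the gas phase. In electronic energy in the gas phase, the change from B3LYP-D3(BJ)/def2-SVP to M06-2X/def2-TZVP//B3LYP-D3(BJ)/def2-SVP raises the barrier, counted from the separated molecules, by 4.3 kcal/mol. For the two sides of the step, the calculation assigns a -55.3 kcal/mol reaction energy in electronic energy between the separate, relaxed molecules of the two sides at M06-2X/def2-TZVP//B3LYP-D3(BJ)/def2-SVP in the gas phase.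

The same two questions go to ωB97X-D/def2-SVP. The saddle point here carries a 2.9 kcal/mol barrier in electronic energy above the separated molecules at ωB97X-D/def2-SVP//B3LYP-D3(BJ)/def2-SVP in the gas phase. Between the two sides of the step stands a -64.6 kcal/mol reaction energy in electronic energy between the separate, relaxed molecules of the two sides at ωB97X-D/def2-SVP//B3LYP-D3(BJ)/def2-SVP in the gas phase. In electronic energy in the gas phase, the change from B3LYP-D3(BJ)/def2-SVP to ωB97X-D/def2-SVP//B3LYP-D3(BJ)/def2-SVP raises the barrier, counted from the separated molecules, by 1.7 kcal/mol.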